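A: Here is the step as drawn: `C1C[C@]23[C@@](C[C@H]([NH2+:1][C@@:11](Oc4ccccc4)(OC(C)(C)C)[O-:3])C3)(CCCC2)C1.c1[nH:7][c:4](ccc1)=[O:9]>>[NH:1]([C@:11](Oc1ccccc1)([OH:3])OC(C)(C)C)[C@H]1C[C@]23CCC[C@]2(CCCC3)C1.c1ccc[c:4]([OH:9])[n:7]1`. The forecaster reasoned that the charge separation between N1 and O3 would be very costly with only the pyridone bridge to stabilise it.

B: What can be read off the drawing itself?

A: In the reactants N1 bears a positive charge and O3 a negative one, and both sit on C11. The pyridone carries H7 on N7 and has O9 on C4. O3-H7 and H1-O9 form, while N1-H1 and N7-H7 break.

B: What would neutralising those charges be worth?

A: The forecaster reasoned that it would release a lot of energy, even after paying for the loss of the pyridone tautomer. It reasoned that the ammonium would be unusually acidic and the alkoxide strongly basic. The step should therefore be strongly downhill and very early.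

B: And how high a barrier did that suggest?

A: The forecaster argued that zero-point loss of the stretching modes would largely erase any electronic barrier.

B: What should the transition state look like?

A: H7 should be well on toward O3, since that oxygen should be the strongest base present. That should leave the pyridone becoming anionic at O9, and O9 should then pull H1 from N1. The forecaster expected N1-H1 to be moderately stretched and H1-O9 to be somewhat longer.

B: Now the calculation. What is the step?

A: The step is a proton relay by way of 2-pyridone which converts a zwitterionic tetrahedral adduct into the neutral form.

B: And where do the numbers come from?

A: OrbMol v2 (a neural network potential) supplied both energies and geometries. Counting starts at the reactant-side minimum, in gas-phase free energy (Grimme's treatment of low modes, 1 atm and 298 K), where nothing else is named; at the reactant end the molecules form a single complex. A single initial conformer lies behind the barrier.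

B: What is the energy balance?

A: This step has a -1.7 kcal/mol reaction energy from one end of the path to the other, where the products stay together as one complex. At this level, and from complex to complex, the step is less downhill than the forecaster expected.

B: How large is the barrier?

A: The calculation returns a 2.2 kcal/mol barrier. The blind guess of 3.0 kcal/mol for the barrier proved 0.8 kcal/mol too high.

B: Then the geometry. How far have the bonds changed at the saddle point?

A: The bond orders are of Wiberg's kind, from GFN2-xTB. The saddle point carries a bond order of 0.42 for N7-H7 in the transition structure beside a bond order of 0.46 for O3-H7. The other proton shows a bond order of 0.51 for N1-H1 beside a bond order of 0.36 for H1-O9. These bond orders put the saddle point later than the very early one that was forecast.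

B: What of C11-O3 and O9-C4?

A: The computed structure shows a bond order of 1.12 for C11-O3 and a bond order of 1.33 for O9-C4.

B: And the lengths around H7?

A: The reactant side has N7-H7 at 1.04 Å at the start of the path, and the saddle point has N7-H7 at 1.29 Å at the saddle point. The product side has O3-H7 at 1.00 Å at the path's product end, and the saddle point has an O3-H7 separation of 1.20 Å in the transition state.

B: And N1-H1?

A: The reactant side shows an N1-H1 separation of 1.05 Å at the reactant end of the path, and the saddle point shows an N1-H1 distance of 1.22 Å at the saddle point. The guess of 1.18 Å for N1-H1 came out 0.04 Å too short.

B: Set the two nitrogen bonds side by side.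

A: N7-H7 in the transition state, 1.29 Å, is longer than N1-H1, 1.22 Å.

B: And the two oxygen bonds?

A: H1-O9 in the transition structure, 1.28 Å, is longer than O3-H7, 1.20 Å.

B: What about H1-O9 itself?

A: The product side holds H1-O9 at 1.00 Å in the path's last minimum, and the saddle point holds H1-O9 at 1.28 Å at the saddle. The forecast of 1.35 Å for H1-O9 turned out 0.07 Å too long. The potential mimics ωB97M-V/def2-TZVPD. The energy of the saddle point was lowered by three tenths of a kcal/mol, to agree with DFT on related steps.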